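`FC(F)(F)[C:4]([CH:9]=[CH2:5])=[CH2:8].O=C1NC(=O)[CH:7]=[CH:6]1>>O=C1NC(=O)[C@H:7]2[CH2:8][C:4](C(F)(F)F)=[CH:9][CH2:5][C@@H:6]12`

`C[C:4]([CH:9]=[CH2:5])=[CH2:8].O=C1NC(=O)[CH:7]=[CH:6]1>>C[C:4]1=[CH:9][CH2:5][C@@H:6]2C(=O)NC(=O)[C@@H:7]2[CH2:8]1`

The pair shown is made of two reactions of a single class: from left to right as drawn, a Diels-Alder reaction each time.

One swap separates the two drawings: the group on C4 is a trifluoromethyl group in the trifluoromethyl member and a methyl group in the methyl member. The labels mean the same atoms in both members, and these notes go for each of them.

Left-hand side: two separate molecules. One is an open chain of four carbons running C8, C4, C9, C5, with double bonds C4-C8 and C5-C9 at its ends and a single bond C9-C4 in the middle. The other is a five-membered ring of one nitrogen, two carbonyl carbons, C6 and C7, with a double bond C6-C7.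

Right-hand side: one molecule, two rings sharing C6 and C7. The new ring has six members and runs C4, C8, C7, C6, C5, C9.

Two bonds join the two molecules: C5-C6 forms, and C8-C7 forms. C4-C8 drops to a single bond, C5-C9 drops to a single bond, and C6-C7 drops to a single bond. C9-C4 rises to a double bond.

The changed group sits on C4 on each side, and C4 is itself an atom whose bonds change. It is an inner carbon of the chain on the left-hand side and a member of the six-membered ring on the right-hand side. C8, next to C4, carries the new bond to C7. C5 sits two bonds from C4, and C6 three bonds from it.

Structures are not part of the comparison: reactants and products are those optimised at B3LYP-D3(BJ)/def2-SVP for both levels; lower means more negative or less positive, and a lower member is named only where the two differ by more than 1.0 kcal/mol; the four reaction energies are electronic energies, computed for the gas phase; a reaction energy is, for both members, the difference between the separate, relaxed molecules of the two sides, left-hand side subtracted from right-hand side.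

For the reaction energy at B3LYP-D3(BJ)/def2-SVP the calculation returns -50.8 kcal/mol for the trifluoromethyl member and -48.7 kcal/mol for the methyl member; the two differ by 2.1 kcal/mol, with the trifluoromethyl member the lower.

At B3LYP-D3(BJ)/def2-TZVP, -43.2 kcal/mol is computed as the reaction energy of the trifluoromethyl member, -40.9 kcal/mol as that of the methyl member: a difference of 2.3 kcal/mol, and the trifluoromethyl member lies lower.

Subtracting the trifluoromethyl member's reaction energy from the methyl member's gives the energy of a formal exchange: the methyl member's reaction forwards, the trifluoromethyl member's backwards.

Between B3LYP-D3(BJ)/def2-SVP and B3LYP-D3(BJ)/def2-TZVP the shifts in reaction energy are +7.6 kcal/mol for the trifluoromethyl member, +7.8 kcal/mol for the methyl member; the difference was +2.1 kcal/mol and becomes +2.3 kcal/mol: a change of 0.2 kcal/mol.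

In this class, where 3,580 pairs of 3,825 reactions are counted, a reaction energy shifts by 7.7 kcal/mol in the median, a difference by 0.4 kcal/mol (sizes only); eight in ten differences change by 0.9 kcal/mol at most; ranking is possible at B3LYP-D3(BJ)/def2-SVP for 2,304 pairs: at B3LYP-D3(BJ)/def2-TZVP the ranking comes out the same in 2,049, opposite in 27, too close to call in 228; this pair was itself counted.

For one more pair from the class, take the difference as it stands at B3LYP-D3(BJ)/def2-SVP and use that value at B3LYP-D3(BJ)/def2-TZVP: eight pairs out of ten stay within 0.9 kcal/mol; the lower member stays the lower in 2,049 of 2,304 pairs that can be ranked; one reaction energy alone shifts by 7.7 kcal/mol in the median, at least double the 0.4 kcal/mol of a difference; agreement between the two settings is counted; the accuracy of either level is a separate matter.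

Carried over unchanged, this pair's difference would be off by 0.2 kcal/mol, within the 0.9 kcal/mol allowed; at B3LYP-D3(BJ)/def2-SVP as at B3LYP-D3(BJ)/def2-TZVP, the lower reaction energy belongs to the trifluoromethyl member.

How often such an estimate holds was counted on some computed cases of the class; for further cases it may hold less often.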